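`C[C:2]([CH3:5])=[CH:9][CH-:4][N+:6]#[C:10]c1ccccc1F>>C[C:2](=[CH2:5])/[CH:9]=[CH:4]\[N:6]=[CH:10]\c1ccccc1F`

`C[C:2]([CH3:5])=[CH:9][CH-:4][N+:6]#[C:10]C#N>>C[C:2](=[CH2:5])/[CH:9]=[CH:4]\[N:6]=[CH:10]\C#N`

Each of the two reactions drawn here, read from left to right, is a [1,6] shift of hydrogen from a methyl group, cis to the dipole on the far carbon of the vinyl group, to the nitrile carbon of a C-vinyl nitrile ylide, giving a 2-azatriene.

What stays the same in the 2-fluorophenyl member and the cyano member is the reacting chain, and a chemist can read it straight off the drawing. C2 carries two methyl groups and is double-bonded to C9. One of those methyl groups is C5, and it holds the hydrogen H5 that travels. C9 is joined to C4, which bears the formal negative charge. C4 is joined to N6, which bears the formal positive charge, and N6 is triple-bonded to C10. In both reactions the H5-C5 bond breaks and the H5-C10 bond forms. In the same step, C5-C2 rises to a double bond, C9-C4 rises to a double bond, and C2-C9 drops to a single bond. The one change between the two reactions is the group on C10, directly on the atom that receives H5. In the 2-fluorophenyl member it is a six-membered benzene ring with fluorine on the ring carbon next to the point of attachment. In the cyano member it is a carbon triple-bonded to nitrogen. In each product, C5 is a methylene end, C2 keeps its other methyl group, and N6 is double-bonded to C10, which carries the former H5 and the group.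

The kind of energy and the medium stay the same throughout: electronic energy, in the gas phase; a barrier means, for both members, the height above the reactant at its lowest located minimum; a gap is called only where it is larger than 1.0 kcal/mol; each structure is the one optimised at B3LYP-D3(BJ)/def2-SVP, whatever the level of its energy.

For the 2-fluorophenyl member the barrier at B3LYP-D3(BJ)/def2-SVP is 12.3 kcal/mol, for the cyano member it is 13.5 kcal/mol; the 2-fluorophenyl member's is the lower by 1.2 kcal/mol.

At ωB97M-V/def2-TZVP the barrier is 15.3 kcal/mol for the 2-fluorophenyl member and 16.2 kcal/mol for the cyano member, a gap of 0.9 kcal/mol: too close to call.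

The barriers move by +3.0 kcal/mol for the 2-fluorophenyl member and by +2.7 kcal/mol for the cyano member between B3LYP-D3(BJ)/def2-SVP and ωB97M-V/def2-TZVP; the gap, the cyano member's barrier less the 2-fluorophenyl member's, goes from +1.2 kcal/mol to +0.9 kcal/mol: a move of 0.3 kcal/mol.

Across 123 counted pairs of 113 reactions in this class, the same change of level moves a barrier by 2.9 kcal/mol in the median and a pair's gap by 0.4 kcal/mol, sizes without sign; eight of ten gaps move by 0.7 kcal/mol or less; where the gap is called at B3LYP-D3(BJ)/def2-SVP, in 40 pairs, the order holds at ωB97M-V/def2-TZVP in 31, turns in none and is too close to call in 9; this pair is one of those counted.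

Turning to a further pair of the class, the gap at B3LYP-D3(BJ)/def2-SVP carries over to ωB97M-V/def2-TZVP as it is, within 0.7 kcal/mol in eight cases of ten; a single barrier is another matter: its median move, 2.9 kcal/mol, is at least twice the gap's, 0.4 kcal/mol; these numbers leave aside how near either level comes to the truth.

Worked on this pair: a move of 0.3 kcal/mol, within the allowance of 0.7 kcal/mol; and the order that is called at B3LYP-D3(BJ)/def2-SVP cannot be called at ωB97M-V/def2-TZVP.

How often such an estimate holds was counted on some computed cases of the class; for further cases it may hold less often.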